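`c1ccc(O/[C:3]([CH3:6])=[CH:7]/[CH:9]=[O:5])cc1`

The forecaster pictured one chain of atoms running from the methyl carbon C6 through C3, C7 and C9 to the carbonyl oxygen O5. The reaction as drawn is `c1ccc(O/[C:3]([CH3:6])=[CH:7]/[CH:9]=[O:5])cc1>>c1ccc(O[C:3](=[CH2:6])/[CH:7]=[CH:9]\[OH:5])cc1`.

The step drawn here, read from left to right, is a [1,5] sigmatropic shift of hydrogen from a methyl group, cis to the carbonyl group, to the oxygen of an enone or enal, giving a dienol.

The drawing settles which bonds change. H6 is bonded to C6 on the left and to O5 on the right, so H6-C6 breaks and H6-O5 forms. C6-C3 and C7-C9 each rise to a double bond, while C3-C7 and C9-O5 each drop to a single bond. The phenoxy group stands on C3 on both sides.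

What should the climb cost? The forecaster reasoned that a strong carbon-hydrogen bond must be broken and that the cyclic array must be brought nearly flat. It reasoned that oxygen, a better hydrogen acceptor than carbon, would lower the barrier. The forecaster argued that turning the carbonyl group into an enol would cost stability. The aryloxy group was thought to stabilise the reactant through conjugation with the carbonyl group and to raise the barrier slightly. The forecaster inferred one figure for the barrier from these points.

What should the transition state look like? The forecaster expected the hydrogen roughly midway between carbon and oxygen, and it guessed a length for each of the two bonds to it. The forecaster judged the bond orders balanced enough to call the transition state central.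

Where does the hydrogen stand at the saddle point? On the carbon side, the path starts from an H6-C6 distance of 1.10 Å at the reactant end of the path and arrives at an H6-C6 distance of 1.42 Å at the transition state. The forecast of 1.36 Å for H6-C6 is 0.06 Å shorter than the calculated value and counts as a hit.

The oxygen side comes next. The calculation has an H6-O5 distance of 0.97 Å at the product end of the path, and the optimised saddle point has an H6-O5 distance of 1.23 Å at the transition state. The forecast of 1.30 Å for H6-O5 is 0.07 Å longer than the calculated value and counts as a hit.

How far have the bonds come by then? By bond order is meant the Wiberg bond order in the IAO basis, by charge the IAO charge, at B3LYP-D3(BJ)/def2-SVP. The two bonds to the hydrogen show a bond order of 0.42 for H6-C6 at the transition state and a bond order of 0.44 for H6-O5. Along the chain, the calculation gives a bond order of 1.34 for C6-C3 and a bond order of 1.29 for C3-C7. Further on stand a bond order of 1.44 for C7-C9 and a bond order of 1.42 for C9-O5. H6-C6 stands at 57% of its change in bond order, and H6-O5 stands at 53% of its change in bond order. The two forming and breaking bonds have made 55% of their change in bond order on average, with a synchronicity of 0.96 at the transition state. The blind forecast that the transition state would be central holds: the transition state is central. H6-C6 and H6-O5 are about equally far along at the transition state, and along the path the bonds change in one stage.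

What happens to the charges on the three atoms involved in the transfer? For the hydrogen, the path goes from H6 with a charge of 0.15 e at the reactant end of the path to H6 with a charge of 0.27 e at the transition state. The carbon it leaves goes from C6 with a charge of -0.41 e at the reactant end of the path to C6 with a charge of -0.49 e at the transition state. The oxygen it approaches has O5 with a charge of -0.42 e at the reactant end of the path and O5 with a charge of -0.42 e at the transition state.

How high is the climb, then? What follows is electronic energy at ωB97M-V/def2-TZVP on geometries from B3LYP-D3(BJ)/def2-SVP in the gas phase, with each barrier counted from the minimum at the reactant end of the path, wherever nothing else is named. The two ends of the path stand apart by a 12.1 kcal/mol reaction energy in electronic energy between the minima at the two ends of the path at ωB97M-V/def2-TZVP//B3LYP-D3(BJ)/def2-SVP in the gas phase. For the passage over the saddle point, the calculation arrives at a barrier that comes to 28.9 kcal/mol in electronic energy above the minimum at the reactant end of the path at ωB97M-V/def2-TZVP//B3LYP-D3(BJ)/def2-SVP in the gas phase. The blind forecast of 40.0 kcal/mol for the barrier in electronic energy above the minimum at the reactant end of the path at ωB97M-V/def2-TZVP//B3LYP-D3(BJ)/def2-SVP in the gas phase lies 11.1 kcal/mol over the calculated value.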